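Let us start with the one thing we change on the board. One partner is `[CH2:1]=[S:8]`, the other is `C[CH:1]=[S:8]`: a hydrogen on C1 gives way to a methyl group, and everything else stays as it is. The other reactant, `C=[N+]=[N-]`, is common to both members.

Now we draw the hydrogen member in full, with its atoms numbered: `[CH2:4]=[N+:5]=[N-:2].[CH2:1]=[S:8]>>[CH2:4]1[N:5]=[N:2][CH2:1][S:8]1`. We read the bonds off this drawing. C4-S8 is a new bond, and N2-C1 is a new bond. S8-C1 drops to a single bond, and C4-N5 drops to a single bond. The hydrogen member ends in `[CH2:4]1[N:5]=[N:2][CH2:1][S:8]1` and the methyl member in `C[C@@H:1]1[N:2]=[N:5][CH2:4][S:8]1`; each product is a ring of five atoms, holding C4, N5, N2, C1 and S8.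

The methyl group stands directly on C1, an atom that gains a bond to N2. That leaves us three questions. What does this group do to the barrier? At each transition state, how do N2-C1 and C4-S8 stand relative to each other? And where does each step end?

For the whole discussion, unless something else is named, an energy here is an electronic energy at ωB97M-V/def2-TZVP on geometries from B3LYP-D3(BJ)/def2-SVP in the gas phase, and a barrier is counted from the separated molecules. Now the methyl group goes on. Going from the hydrogen member to the methyl member raises the barrier in electronic energy above the separated molecules at ωB97M-V/def2-TZVP//B3LYP-D3(BJ)/def2-SVP in the gas phase by 3.5 kcal/mol, from 0.2 kcal/mol to 3.7 kcal/mol.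

Next we look at each transition state in turn. The group sits on C1. The bond to ask about is N2-C1, and we hold it up against C4-S8, the other new bond. For how far each has come, the bond orders are of Wiberg's kind, in the IAO basis, at B3LYP-D3(BJ)/def2-SVP. C4-S8 and N2-C1 are about equally far along at the transition state of the hydrogen member. Then we turn to the group on C1: at the transition state of the methyl member, C4-S8 and N2-C1 are about equally far along.

Now we put the two transition states next to each other, with distances and progress on the same line. The two members are about the same in the C4-S8 distance, the N2-C1 distance, the mean share of their change in bond order that the two forming bonds have made and the synchronicity, all at the transition state. And the place along the path? The transition state is early in both members.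

That leaves the end of the step, the two rings measured against their separated partners. The reaction energy in electronic energy between the separate, relaxed molecules of the two sides at ωB97M-V/def2-TZVP//B3LYP-D3(BJ)/def2-SVP in the gas phase for the methyl member, -37.8 kcal/mol, is higher than that for the hydrogen member, -41.0 kcal/mol.

We take one last look at the barriers, now with the energies of the method behind the geometries: the barrier in electronic energy above the separated molecules at B3LYP-D3(BJ)/def2-SVP in the gas phase for the methyl member, 0.8 kcal/mol, is higher than that for the hydrogen member, -2.6 kcal/mol.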